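Beside the moving bond sit a chlorophenyl ring and a fused diazine, and the story of this case lies with the atoms flanking that bond, far from the amide at the other edge of the diazine.

`CC[C@H](C)N(C)C(=O)c1nc2ccc(Cl)[cH:7][c:2]2[c:5](-[c:3]2[cH:1]ccc[c:9]2[Cl:8])[n:6]1`

The moving part is the bond C5-C3, which joins the diazine to the chlorophenyl ring. Around C5-C3, C9 bears a chlorine, C1 bears a hydrogen, C2 belongs to a fused ring and N6 is bare. The carbon bearing H7 is bonded to C2, and its ring neighbour holds the remote chlorine. N6 is bonded to C5 and to the ring carbon that holds the amide, whose nitrogen carries a methyl group and a sec-butyl group. The motion is a turn about the single bond between two aromatic rings, through the point where they lie in one plane.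

The forecaster first set aside the amide, the sec-butyl group and the remote ring chlorine as too far away to matter beyond small electronic effects. It then chose the passage that sends H1 past H7 and Cl8 past N6 as the easier route, since N6 carries no hydrogen and chlorine against the peri hydrogen would be far worse. It split the cost into parts, beginning with a hydrogen-hydrogen peri clash of the kind found in a phenylnaphthalene. That clash, it reasoned, also pushes the aryl ring toward N6 through angle widening at C5, squeezing Cl8 against the nitrogen in a contact that is both steric and electrostatically repulsive toward the lone pair. It gave little credit to the conjugation gained in the flat form, and looked for relief to in-plane bending and stretching of C5-C3 and to slight buckling of both rings. For the starting geometry it judged that the peri hydrogen and the ortho chlorine together favour a strong twist. It stopped short of a perpendicular arrangement, because some conjugation survives and N6 leaves room on one side.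

The calculation takes up the same questions. Read each energy as a gas-phase electronic energy and each barrier as the height above the first minimum. The numbers come from OrbMol v2, a neural network potential that learned from ωB97M-V/def2-TZVPD calculations; only one starting conformer was followed. The path carries a 17.5 kcal/mol barrier. 0.9 kcal/mol parts the two ends, which count as level. At the top C2 faces C1 and N6 faces C9. The nearest approach on that side is H7···H1 at 1.65 Å. At the top N6···Cl8 is down to 2.78 Å. The other way through the plane, with C2 facing C9, was not computed. The geometry along the path comes next. At the outset the twist of one ring against the other is about 70°, at the top 11°, at the finish about 70°. The dihedral angle C2-C5-C3-C9 measures 167° at the top. At the top the angle C5-C3-C9 comes to 123°; it is 122° at the outset and 122° at the finish. C5-C3 is 1.49 Å at the outset, 1.50 Å at the top and 1.49 Å at the finish.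

The forecast can now be scored on its committed figures. On the barrier the forecaster said 15.0 kcal/mol, which is 2.5 kcal/mol too low. On the twist at the start the forecaster said 68°, which is about 2° too narrow.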